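Read the drawing before any number: `COC(=O)[C@:5]12[C@H]([N+](=O)[O-])[C@H](C)[C@H:7]([CH:1]=[CH:4]1)[O:2][C:6]2=O>>COC(=O)[C:5]1=[CH:4][CH:1]=[CH:7][C@@H](C)[C@H]1[N+](=O)[O-].O=[C:6]=[O:2]`. C5 carries the methyl ester group, and the ring carbon next to it carries the nitro group. C7 carries the ring oxygen O2, and the ring carbon next to it carries the methyl group. C6 is a carbonyl carbon bonded to C5 and to O2, while C4 and C1 are the alkene carbons that link C5 and C7. Two bonds break, C5-C6 and C7-O2. In the same step, C5-C4 rises to a double bond, C1-C7 rises to a double bond, C4-C1 drops to a single bond, and O2-C6 rises to a double bond.

The step drawn here, read from left to right, is a retro-Diels-Alder loss of carbon dioxide from the bicyclic adduct of a 2-pyrone and an alkene.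

What has to be known before anyone quotes a barrier? How high does the saddle point stand, in which kind of energy, and by which method? A convention comes first: unless something else is named, an energy here is an electronic energy at ωB97M-V/def2-TZVP on geometries from B3LYP-D3(BJ)/def2-SVP in the gas phase, and a barrier is counted from the reactant at its lowest located minimum. On that footing the calculation gives a barrier of 35.1 kcal/mol in electronic energy above the reactant at its lowest located minimum at ωB97M-V/def2-TZVP//B3LYP-D3(BJ)/def2-SVP in the gas phase.

Is that bare figure the one to carry forward? With zero-point energy counted, the step has a barrier of 32.7 kcal/mol in electronic energy with zero-point energy above the reactant at its lowest located minimum at ωB97M-V/def2-TZVP//B3LYP-D3(BJ)/def2-SVP in the gas phase. Taken as enthalpy, it shows a barrier of 33.0 kcal/mol in enthalpy above the reactant at its lowest located minimum at ωB97M-V/def2-TZVP//B3LYP-D3(BJ)/def2-SVP in the gas phase. And the free energy? The harmonic treatment gives the step a barrier of 32.2 kcal/mol in free energy (harmonic, 1 atm) above the reactant at its lowest located minimum at ωB97M-V/def2-TZVP//B3LYP-D3(BJ)/def2-SVP in the gas phase. What of the low modes? Their separate treatment brings a barrier of 32.2 kcal/mol in free energy (low modes after Grimme, 1 atm) above the reactant at its lowest located minimum at ωB97M-V/def2-TZVP//B3LYP-D3(BJ)/def2-SVP in the gas phase. One term is still open. The standard state of a dissolved species is the fixed reference concentration at which its free energy is quoted. On that reference, harmonic modes give a barrier of 32.2 kcal/mol in free energy (harmonic, 1 M) above the reactant at its lowest located minimum at ωB97M-V/def2-TZVP//B3LYP-D3(BJ)/def2-SVP in the gas phase. With the low modes treated separately as well, the step carries a barrier of 32.2 kcal/mol in free energy (low modes after Grimme, 1 M) above the reactant at its lowest located minimum at ωB97M-V/def2-TZVP//B3LYP-D3(BJ)/def2-SVP in the gas phase.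

Is this passage from one kind of energy to the next tied to a single level? Starting from the level of the geometries, going from electronic energy to electronic energy with zero-point energy at B3LYP-D3(BJ)/def2-SVP in the gas phase lowers the barrier, counted from the reactant at its lowest located minimum, by 2.4 kcal/mol. On the same route, going from electronic energy to enthalpy at B3LYP-D3(BJ)/def2-SVP in the gas phase lowers the barrier, counted from the reactant at its lowest located minimum, by 2.1 kcal/mol. Finally, going from electronic energy to free energy (low modes after Grimme, 1 M) at B3LYP-D3(BJ)/def2-SVP in the gas phase lowers the barrier, counted from the reactant at its lowest located minimum, by 2.9 kcal/mol.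

What happens when the method changes and the structures stay put? Keeping the structures of the saddle point and of the minima on both sides as B3LYP-D3(BJ)/def2-SVP gave them, the barrier in electronic energy above the reactant at its lowest located minimum in the gas phase is 28.4 kcal/mol at B3LYP-D3(BJ)/def2-SVP, 25.9 kcal/mol at B3LYP-D3(BJ)/def2-TZVP, 34.9 kcal/mol at M06-2X/6-311+G(d,p), 32.7 kcal/mol at ωB97X-D/6-311+G(d,p) and 35.1 kcal/mol at ωB97M-V/def2-TZVP. How large is each shift against the level of the geometries? For the first of these, set against B3LYP-D3(BJ)/def2-SVP, B3LYP-D3(BJ)/def2-TZVP//B3LYP-D3(BJ)/def2-SVP lowers the barrier, counted from the reactant at its lowest located minimum, by 2.5 kcal/mol, both in electronic energy in the gas phase. Next, set against B3LYP-D3(BJ)/def2-SVP, M06-2X/6-311+G(d,p)//B3LYP-D3(BJ)/def2-SVP raises the barrier, counted from the reactant at its lowest located minimum, by 6.5 kcal/mol, both in electronic energy in the gas phase. And set against B3LYP-D3(BJ)/def2-SVP, ωB97X-D/6-311+G(d,p)//B3LYP-D3(BJ)/def2-SVP raises the barrier, counted from the reactant at its lowest located minimum, by 4.3 kcal/mol, both in electronic energy in the gas phase.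

Where does the step lead? The step has a reaction energy of -11.0 kcal/mol in electronic energy between the minima at the two ends of the path at ωB97M-V/def2-TZVP//B3LYP-D3(BJ)/def2-SVP in the gas phase. It also has a reaction energy of -15.4 kcal/mol in electronic energy between the minima at the two ends of the path at B3LYP-D3(BJ)/def2-SVP in the gas phase.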